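Bonds to make and to break, by atom label, read straight off the drawing: `Cl[C:2](=[CH2:5])[CH:3]=[O:8].C1CO[CH:1]=[CH:4]C1>>Cl[C:2]1=[CH:3][O:8][C@@H:1]2OCCC[C@@H:4]2[CH2:5]1`. As drawn, from left to right, this step is a hetero-Diels-Alder reaction of a heterodiene with an alkene.

C5-C4 forms and O8-C1 forms; these two new bonds tie the two molecules into one. C5-C2 drops to a single bond, C3-O8 drops to a single bond, C4-C1 drops to a single bond, and C2-C3 rises to a double bond.

On the left, the heterodiene is `[CH2:5]=[C:2](Cl)[CH:3]=[O:8]`, an aldehyde with the four-atom chain O8, C3, C2, C5. C5 is the methylene end, C3 the aldehyde carbon and O8 the aldehyde oxygen. A chlorine sits on C2. The alkene is `[CH:4]1=[CH:1]OCCC1`, a six-membered ring holding one oxygen. Its double bond is C4-C1. That ring oxygen sits on C1, and C4 carries no heteroatom.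

On the right stands one molecule, `Cl[C:2]1=[CH:3][O:8][C@@H:1]2OCCC[C@@H:4]2[CH2:5]1`: two six-membered rings fused at C4-C1. The new ring runs C2, C3, O8, C1, C4, C5. C1 now bears two oxygens, O8 and the old ring oxygen. The chlorine ends on a doubly bonded carbon, C2. C1 and C4 are both drawn as stereocentres.

For both reaction energies the reactant side's energy is taken off the product side's: a difference between the separate, relaxed molecules of the two sides; the class is one in which two molecules become one; geometries, harmonic frequencies and energies are all computed at B3LYP-D3(BJ)/def2-SVP in the gas phase. This step's reaction energy: -34.5 kcal/mol in electronic energy, -29.1 kcal/mol with zero-point energy; the correction is +5.4 kcal/mol. Every vibration keeps some energy even at absolute zero, its zero-point energy; two molecules end as one, so free motion has turned into further vibrations, and the product side holds more zero-point energy. Over all 22,029 computed steps in which two molecules become one, whatever their class, none larger than 28 non-hydrogen atoms, the corrections have their median at +4.5 kcal/mol; +3.4 kcal/mol to +5.6 kcal/mol holds four in five; so a step of no known class is estimated by its electronic reaction energy plus 4.5 kcal/mol, with 1.1 kcal/mol as the margin. That count is mostly of cycloadditions, though, and a whole class of any kind can lie outside its margin. Among 174 counted steps of this class the median correction is +5.3 kcal/mol; +4.9 kcal/mol to +6.0 kcal/mol holds four in five; this step lies inside that range. Knowing the class sharpens the estimate: add 5.3 kcal/mol to the electronic reaction energy of a further step to reach the one with zero-point energy, margin 0.7 kcal/mol (how far that range reaches from its median); such a margin covers the correction alone and says nothing of how accurate either reaction energy is. Worked on this step, the rule by the count of molecules gives -30.0 kcal/mol; computed: -29.1 kcal/mol; 0.9 kcal/mol apart, inside the count's margin of 1.1 kcal/mol. The class's rule on this step: -34.5 kcal/mol plus 5.3 kcal/mol gives -29.2 kcal/mol, 0.1 kcal/mol from the computed -29.1 kcal/mol, inside the class's margin of 0.7 kcal/mol; of the two the class's rule lands nearer.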